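`c1ccc(O[C:5]([CH:8]=[C:3]=[O:10])=[O:1])cc1.C[CH:4]=[O:6]>>C[C@@H:4]1[O:1][C:5](Oc2ccccc2)=[CH:8][C:3](=[O:10])[O:6]1`

`F[C:5]([CH:8]=[C:3]=[O:10])=[O:1].C[CH:4]=[O:6]>>C[C@H:4]1[O:1][C:5](F)=[CH:8][C:3](=[O:10])[O:6]1`

The two reactions shown share their class: either one, taken from left to right as drawn, is a [4+2] cycloaddition of an alpha-oxoketene with a carbonyl compound to a 1,3-dioxin-4-one.

Same in both: two molecules on the left-hand side, one on the right-hand side. The left-hand side of each member holds acetaldehyde, whose C4 carries a methyl group and is double-bonded to O6. Its partner is a three-carbon chain: the ketene carbon C3 is double-bonded to O10 and to C8, and C8 is single-bonded to the acyl carbon C5, which is double-bonded to O1. The right-hand side of each member is one molecule with a six-membered ring, running C4, O1, C5, C8, C3, O6 and back to C4.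

New on the right: O1-C4 and C3-O6, the two bonds that form and close this ring. No pair of bonded atoms comes apart. What is gone is double-bond character: O1-C5, C8-C3 and C4-O6 are double on the left and single on the right. C5-C8 is single on the left and double on the right.

The one changed group is on C5. The phenoxy member has a phenoxy group there, bonded through its oxygen; the fluoro member has a fluorine atom. On both sides of each reaction the group sits on C5, directly on an atom whose bonds change, and C5 is next to O1, one end of O1-C4.

The reaction energies compared come from the single level B3LYP-D3(BJ)/def2-SVP, for the gas phase; both reaction energies are defined alike: the difference between the separate, relaxed molecules of the two sides, with the left-hand side subtracted; the structures of reactants and products were optimised once, at B3LYP-D3(BJ)/def2-SVP, and their harmonic frequencies come from that level too; two reaction energies within 1.0 kcal/mol of each other are too close to call; otherwise the more negative one is named as the lower; free energy is meant at 298.15 K, with each molecule as an ideal gas at 1 atm; a product that is one molecule has less free motion than the two reactants had, and only the free energy counts that loss of entropy.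

The phenoxy member has a reaction energy of -22.0 kcal/mol in electronic energy, the fluoro member one of -21.1 kcal/mol: a difference of 0.9 kcal/mol, too close to call.

In free energy the phenoxy member shows a reaction energy of -2.9 kcal/mol, the fluoro member one of -1.8 kcal/mol; the two differ by 1.1 kcal/mol, with the phenoxy member the lower.

The fluoro member's reaction energy less the phenoxy member's equals the energy of an exchange on paper, in which the fluoro member's reaction runs forwards and the phenoxy member's backwards.

As the kind of energy changes, the phenoxy member's reaction energy shifts by +19.1 kcal/mol, the fluoro member's by +19.3 kcal/mol; the difference was +0.9 kcal/mol and becomes +1.1 kcal/mol: a change of 0.2 kcal/mol.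

Within the class (824 counted pairs from 468 reactions), 0.4 kcal/mol is the median size of a difference's change, 19.7 kcal/mol that of a reaction energy's shift; in eight pairs out of ten the change is 0.8 kcal/mol or less; ranking is possible in electronic energy for 551 pairs: in free energy the ranking comes out the same in 498, opposite in 3, too close to call in 50; this pair was itself counted.

For a pair of the class that was not counted, the difference in electronic energy is kept as the estimate in free energy, with 0.8 kcal/mol either way covering eight cases out of ten; the lower member stays the lower in 498 of 551 pairs that can be ranked; for a single reaction energy the median shift is 19.7 kcal/mol, two times the difference's 0.4 kcal/mol or more; whether the harmonic treatment is right in itself, these counts do not say.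

The rule, applied to this pair, misses by 0.2 kcal/mol, within the 0.8 kcal/mol allowed; no ranking can be given in electronic energy; in free energy the phenoxy member is the lower.

How often such an estimate holds was counted on some computed cases of the class; for further cases it may hold less often.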